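At the reactant end of the path two molecules lie side by side with every drawn bond intact. One is the carbonyl oxide `C/[CH:4]=[O+:6]/[O-:8]`, in which C4 carries a methyl group and a hydrogen, is double-bonded to the formally positive O6, and O6 in turn holds the formally negative terminal O8. The other is the imine `[H]/N=[CH:2]\C`, whose carbon C2 bears a methyl group and the hydrogen H2. The product `[H]/N=[C:2](\C)[CH:4](C)[O:6][OH:8]` is a hydroperoxide. Reading the two sides against each other gives the list of changes. C4-C2 forms, joining the two carbon skeletons. O8-H2 forms, turning the terminal oxygen into the hydroxyl end of the peroxide. C2-H2 breaks, while the carbon-nitrogen double bond is drawn unchanged. C4-O6 drops to a single bond. The atoms C2, H2, O8, O6 and C4 make up a ring of five at the transition state.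

The drawn structures leave several matters open. Where along the path does the transition state lie? How does the handing over of H2 stand at that point? Does the path show one episode of bond change or several? How high is the barrier?

Two conventions are needed for what comes next: charges are IAO charges and bond orders are Wiberg bond orders in the IAO basis, and the level is B3LYP-D3(BJ)/def2-SVP in the gas phase and the energies are given in electronic energy, unless something else is named; a barrier is counted from the complex of the two partners.

The place to look on the reactant side is the pair of contacts that will close the ring, with the bond of C2 to its hydrogen beside them. The calculation gives the following: at 25% of the stretch of the path in which the bonds change the electronic energy at B3LYP-D3(BJ)/def2-SVP in the gas phase is 15.1 kcal/mol above the complex of the two partners, with O8-H2 at 1.67 Å (bond order 0.12), C4-C2 at 2.41 Å (0.10), C2-H2 at 1.12 Å (0.80).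

As for the position of the saddle point, the transition state comes at 55% of the stretch of the path in which the bonds change. A second way to place it is by the bonds themselves: judged by how far the bond changes have come, the transition state is early. The hydrogen H2 is held there between carbon and oxygen, and O8-H2 and C2-H2 are about equally far along at the transition state. On the form of the path as a whole, along the path the bonds change in one stage.

The height of the saddle point is the next question. The calculation gives a barrier in electronic energy above the complex of the two partners at B3LYP-D3(BJ)/def2-SVP in the gas phase that comes to 22.6 kcal/mol. On the same geometries, the second method gives a barrier in electronic energy above the complex of the two partners at ωB97M-V/def2-TZVP//B3LYP-D3(BJ)/def2-SVP in the gas phase that comes to 25.2 kcal/mol.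

What remains is the product side, where the points of interest are the hydroxyl end at O8, the separation of H2 from its former carbon, and the distance between the two carbons. There, at 98% of the stretch of the path in which the bonds change the electronic energy at B3LYP-D3(BJ)/def2-SVP in the gas phase is -11.2 kcal/mol above the complex of the two partners, with O8-H2 at 0.98 Å (bond order 0.81), C4-C2 at 1.87 Å (0.80), C2-H2 at 1.91 Å (0.05).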